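The ester group, the benzene ring and the fused amine ring system far out on it, and both mesityl wings pass through this step untouched. Here is the whole change: `[Pd:4]([Br:2])(<-[C:6]1N(CCN1c1c(cc(C)cc1C)C)c1c(C)cc(C)cc1C)[C@H:3](C(OC)=O)[CH2:5]c1ccc([C@@H]2NCCc3c2cccc3)cc1>>[PdH:4]<-1(<-[C:6]2N(CCN2c2c(cc(cc2C)C)C)c2c(C)cc(C)cc2C)(<-[CH:5](c2ccc([C@H]3c4ccccc4CCN3)cc2)=[CH:3]1C(=O)OC)[Br:2]` What happens here is a beta-hydride elimination at palladium. Read the metal first. In the starting complex Pd4 holds a dimesityl imidazolidinylidene carbene and bromide. At the start H5 and C5 are held by Pd4 in an agostic contact that is not drawn. As drawn, Pd4-H5 forms, and C5-H5 breaks; C5 joins Pd4 as part of the bound alkene. A neural network potential named OrbMol v2 supplied the coordinates and energies.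

A forecaster saw the drawing, the type of step and a note on the start, and no number. It reasoned that the agostic start had already paid for bringing the bond to the metal, and that sliding H5 onto Pd4 while C3-C5 took on alkene character would cost little. It judged that C3, sitting opposite the strongly donating carbene, held a weakened bond to Pd4 and could shift readily toward a side-on hold, while the new hydride gained from having only bromide across the metal. The ester, it thought, made the new alkene a good acceptor of metal electrons, and the aryl on C5 both extended the alkene and eased the slight positive charge left there as hydride departed. Still, the ester-bearing carbon held a strong bond to the metal that had to be partly given up, and it settled on a mildly uphill step. It allowed the mesityl wings only a slight crowding of the alkene and treated the remote amine ring as a spectator. It pictured a fairly late saddle point, with H5 almost at its hydride length on Pd4 and C5-H5 well stretched but unbroken, and an end form lying a little above the start.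

Here is what the calculation found. The remaining steps of the cycle were left out. On Pd4, C3 lies opposite C6 at the start and the former H5 opposite Br2 at the end; rearranged forms were left out. OrbMol v2 was fitted to ωB97M-V/def2-TZVPD, and a small network taught at that level on similar steps corrected the electronic energies. Zero-point energy is missing from the electronic energies, and a hydrogen moves in this step. Energies are gas-phase electronic energy, measured from the first minimum. The calculation yields a 1.7 kcal/mol barrier. The barrier comes from one starting conformer. The guess for the barrier, 5.0 kcal/mol, came out 3.3 kcal/mol too high. Counted from the start, the final form is 1.9 kcal/mol lower, and the guess for end minus start, 2.5 kcal/mol, proved 4.4 kcal/mol too high. For your file, one barrier of the step, forward or back, is near the error of the method.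

Now follow the hydrogen. At the start C5-H5 is 1.24 Å, at the saddle point 1.66 Å, and at the transition state Pd4-H5 is 1.56 Å, at the end 1.53 Å. On C5-H5 at the saddle point the forecaster gave 1.45 Å, which is 0.21 Å too short, and for Pd4-H5 at the transition state the forecast stood at 1.62 Å, 0.06 Å too long. Then take the two carbons that become the alkene. Pd4-C5 is 2.27 Å at the start and 2.24 Å in the transition structure, and Pd4-C3 is 2.05 Å at the start, 2.13 Å in the transition state and 2.23 Å at the end. C3-C5 goes from 1.47 Å at the start to 1.41 Å at the saddle and to 1.37 Å at the end, and the bound alkene ends with its two groups on opposite sides of the double bond. Last come the two ligands that stay on the metal. Pd4-C6 runs from 2.05 Å at the start to 2.02 Å in the transition structure and to 1.99 Å at the end, and Pd4-Br2 reads 2.50 Å in the transition structure, against 2.45 Å at the start and 2.55 Å at the end.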